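A: On the page stands `CCc1ccc(-[c:3]2[n:9][s:6][c:2](=O)[o:1]2)cc1>>CCc1ccc([C:3]#[N+:9][S-:6])cc1.O=[C:2]=[O:1]`. The forecaster reasoned that taking this ring apart would be electronically costly.

B: What does the drawing hold, atom by atom?

A: The step drawn here, read from left to right, is a loss of carbon dioxide from a 1,3,4-oxathiazol-2-one to a nitrile sulfide.

A: The ring has five members: O1, C2, S6, N9 and C3. A carbonyl oxygen sits on C2, and the para-ethylphenyl group stands on C3. Two ring bonds break, C3-O1 and S6-C2.

B: Where was the cost supposed to come from?

A: The forecaster argued that the delocalization of the ring would be lost. It reasoned that a high-energy dipole would take its place. In the forecaster's view carbon dioxide would repay part of that cost.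

B: And how did it get from there to a barrier?

A: The forecaster assumed that this ring would need sustained heating. It inferred its barrier from that need for heat.

B: What about the two breaking bonds? How far did it stretch each one?

A: The forecaster thought S6-C2 to be the weaker and longer bond of the pair. It reasoned that soft, polarizable sulfur would add to that weakness. S6-C2 should then be stretched well beyond bonding distance. C3-O1 was thought to be the stiffer bond. It should be only partly broken at the saddle point.

B: Where on the path did that put the saddle point?

A: The forecaster reasoned that the product side would lie uphill in electronic energy. It still expected a central transition state, around the midpoint in geometry.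

B: Now the calculation. On what footing do its energies stand?

A: What follows is electronic energy at ωB97M-V/def2-TZVP on geometries from B3LYP-D3(BJ)/def2-SVP in the gas phase wherever nothing else is named, with each barrier counted from the minimum at the reactant end of the path.

B: How do the two ends of the path compare?

A: The calculation has a reaction energy of 17.2 kcal/mol in electronic energy between the minima at the two ends of the path at ωB97M-V/def2-TZVP//B3LYP-D3(BJ)/def2-SVP in the gas phase.

B: And the climb itself?

A: It comes out as a 41.0 kcal/mol barrier in electronic energy above the minimum at the reactant end of the path at ωB97M-V/def2-TZVP//B3LYP-D3(BJ)/def2-SVP in the gas phase. The blind forecast of 33.0 kcal/mol for the barrier in electronic energy above the minimum at the reactant end of the path at ωB97M-V/def2-TZVP//B3LYP-D3(BJ)/def2-SVP in the gas phase lies 8.0 kcal/mol under the calculated value.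

B: Take the bonds one at a time, starting with the one to oxygen.

A: The optimised structures have C3-O1 measuring 1.37 Å at the reactant end of the path and C3-O1 measuring 2.05 Å at the transition state. The forecast of 1.90 Å for C3-O1 is 0.15 Å shorter than the calculated value and counts as a hit.

B: And the bond to sulfur?

A: Here the structures give S6-C2 measuring 1.79 Å at the reactant end of the path and S6-C2 measuring 2.19 Å at the transition state. For this bond, the forecast of 2.40 Å for S6-C2 is 0.21 Å longer than the calculated value.

B: What definitions apply to the quantities that come next?

A: The charges are IAO charges and the bond orders are of Wiberg's kind, in the IAO basis, at B3LYP-D3(BJ)/def2-SVP.

B: What does the saddle point carry on the two breaking bonds?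

A: It carries a C3-O1 bond order of 0.27 at the transition state and an S6-C2 bond order of 0.53.

B: And on the bonds inside the two fragments?

A: There the saddle point has a C3-N9 bond order of 2.22 and a C2-O1 bond order of 1.55.

B: How do the atoms of the ring respond?

A: The computed values put C2 with a charge of 0.37 e at the reactant end of the path and C2 with a charge of 0.51 e at the transition state. On the oxygen there is O1 with a charge of -0.30 e at the reactant end of the path and O1 with a charge of -0.44 e at the transition state. The sulfur shows S6 with a charge of 0.35 e at the reactant end of the path and S6 with a charge of 0.10 e at the transition state.

B: Is the path one event or several?

A: The path has a single stage. Along the path C3-O1 changes before S6-C2.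

B: How far have the breaking bonds come at the saddle point?

A: C3-O1 stands at 74% of its change in bond order at the transition state, and S6-C2 stands at 50% of its change in bond order. The forecaster's guess that S6-C2 would be further broken than C3-O1 does not hold. The two breaking bonds have made 62% of their change in bond order on average. The blind forecast that the transition state would be central does not hold: the transition state is late.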